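The azide `COC(=O)C[N:3]=[N+:4]=[N-:8]` carries a methylene ester chain on N3, while N8 at the far end bears no substituent and N4 stands between them. As drawn, N4 has a formal positive charge and N8 a formal negative one. The alkene `CC[C:6](C)=[CH2:5]` has two hydrogens on C5 and a methyl and an ethyl group on C6. Two bonds form on each path, and the paths differ in which alkene carbon goes to which end of the azide. On the path named substituted carbon at substituted nitrogen, drawn as `COC(=O)C[N:3]=[N+:4]=[N-:8].CC[C:6](C)=[CH2:5]>>CC[C@:6]1(C)[N:3](CC(=O)OC)[N:4]=[N:8][CH2:5]1`, N3-C6 forms and N8-C5 forms. On the path named substituted carbon at terminal nitrogen, drawn as `COC(=O)C[N:3]=[N+:4]=[N-:8].CC[C:6](C)=[CH2:5]>>CC[C@:6]1(C)[N:8]=[N:4][N:3](CC(=O)OC)[CH2:5]1`, N3-C5 forms and N8-C6 forms. Either way, N3, N4, N8, C5 and C6 close a five-membered ring, giving `CC[C@@:6]1(C)[CH2:5][N:8]=[N:4][N:3]1CC(=O)OC` on the one path and `CC[C@@:6]1(C)[CH2:5][N:3](CC(=O)OC)[N:4]=[N:8]1` on the other. In both products N3-N4 drops to a single bond, and the alkene bond between C5 and C6 drops to a single bond as well.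

From the structures one would expect the alkene to be electron rich, with its filled pi orbital as the donor and the largest donor coefficient on C5. The forecaster reasoned that the azide would act as the acceptor and that N8 would be its electrophilic end. The natural pairing would then be C5 with N8 and C6 with N3. The forecaster reasoned that the bond from C6 to N3 would form later, and that positive charge on C6 would be stabilized by the two alkyl groups. The forecaster judged that this electronic preference should outweigh the nearness of the methyl and ethyl groups to the chain on N3. The forecaster expected that the substituted carbon at substituted nitrogen path would have the lower barrier.

Unless something else is named, an energy here is an electronic energy at ωB97M-V/def2-TZVP on geometries from B3LYP-D3(BJ)/def2-SVP in the gas phase and a barrier is counted from the separated molecules. The blind forecast that the substituted carbon at substituted nitrogen path would have the lower barrier does not hold: the barrier in electronic energy above the separated molecules at ωB97M-V/def2-TZVP//B3LYP-D3(BJ)/def2-SVP in the gas phase on the substituted carbon at terminal nitrogen path, 20.7 kcal/mol, and that on the substituted carbon at substituted nitrogen path, 19.9 kcal/mol, are about the same. Put as a single gap, the barrier in electronic energy above the separated molecules at ωB97M-V/def2-TZVP//B3LYP-D3(BJ)/def2-SVP in the gas phase of the substituted carbon at substituted nitrogen path and that of the substituted carbon at terminal nitrogen path lie 0.8 kcal/mol apart, which counts as about the same. On these two barriers, the substituted carbon at substituted nitrogen path and the substituted carbon at terminal nitrogen path lie too close to name a winner.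

Next come the two transition states, in each of which the reacting atoms form a ring of five atoms. Bond orders are Wiberg bond orders in the IAO basis, at B3LYP-D3(BJ)/def2-SVP. The calculation follows each new bond up to the saddle point. N3-C6 has made 30% of its change in bond order at the transition state of the substituted carbon at substituted nitrogen path, while N8-C5 has made 38% of its change in bond order. The other pair of new bonds comes next: N3-C5 has made 33% of its change in bond order at the transition state of the substituted carbon at terminal nitrogen path, and N8-C6 has made 34% of its change in bond order. Set side by side, the mean share of their change in bond order that the two forming bonds have made at the transition state of the substituted carbon at terminal nitrogen path, 33%, and that at the transition state of the substituted carbon at substituted nitrogen path, 34%, are about the same. Synchronicity is the next question, and the synchronicity at the transition state of the substituted carbon at substituted nitrogen path, 0.88, is smaller than that at the transition state of the substituted carbon at terminal nitrogen path, 0.99. As for the position along the path, the transition state is early in both paths.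

The products differ in where the quaternary carbon sits: C6 is joined to N3 in one ring and to N8 in the other. For the whole step, the reaction energy in electronic energy between the separate, relaxed molecules of the two sides at ωB97M-V/def2-TZVP//B3LYP-D3(BJ)/def2-SVP in the gas phase on the substituted carbon at terminal nitrogen path, -34.0 kcal/mol, is lower than that on the substituted carbon at substituted nitrogen path, -31.1 kcal/mol. A final comparison takes the barriers from the method that supplied the geometries. The barrier in electronic energy above the separated molecules at B3LYP-D3(BJ)/def2-SVP in the gas phase on the substituted carbon at terminal nitrogen path, 13.9 kcal/mol, and that on the substituted carbon at substituted nitrogen path, 13.1 kcal/mol, are about the same.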